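In `C=[C:4](C)[CH:6]=O.[CH3:7][CH2:9][OH:8]>>[CH2:7]=[CH2:9].C=[CH:4]C.O=[CH:6][OH:8]`, two molecules go in and three come out: which bond change trails which? Partner A is `[CH3:7][CH2:9][OH:8]`, which bears H7, C7, O8 and C9, and partner B is `C=[C:4](C)[CH:6]=O`, which bears C4 and C6. Reading the labels, the methyl group and the methylene end stay on C4, and the aldehyde oxygen and its hydrogen stay on C6. Two bonds form, H7-C4 and O8-C6, and three break, C7-H7, C9-O8 and C4-C6, while C9-C7 rises to a double bond. H7 passes from C7 to C4, the hydroxyl group passes from C9 to C6, and C6 parts from C4. C7 and C9 end up in `[CH2:7]=[CH2:9]`, C4 in `C=[CH:4]C` and C6 in `O=[CH:6][OH:8]`. At the transition state the reacting atoms form a ring of six atoms, running H7, C7, C9, O8, C6, C4.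

Is there an intermediate on the way? The path runs in one stage, through a saddle point with a single imaginary frequency of 968i cm-1. What do the bonds look like there? The optimised structure has lengths of 1.49 Å for H7-C4 and 1.49 Å for O8-C6 and 1.27 Å for C7-H7 and 2.11 Å for C9-O8 and 1.79 Å for C4-C6 at the transition state. For the bonds that break, the path starts from a C7-H7 distance of 1.10 Å at the reactant end of the path, a C9-O8 distance of 1.41 Å and a C4-C6 distance of 1.50 Å.

Distances alone leave open how far each bond has come, and that needs a measure of its own: by bond order is meant the Wiberg bond order in the IAO basis, by charge the IAO charge, at B3LYP-D3(BJ)/def2-SVP. At the carbon that trades partners, O8-C6 has made 69% of its change in bond order at the transition state, and C4-C6 has made 39% of its change in bond order. Along the path C4-C6 lags behind O8-C6. At the departing oxygen, C9-O8 has made 71% of its change in bond order at the transition state. Around the travelling hydrogen, H7-C4 has made 32% of its change in bond order, and C7-H7 has made 44% of its change in bond order. Where does this place the saddle point between the two ends? This is a central transition state, and the several forming and breaking bonds have made 51% of their change in bond order on average at the transition state.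

Which partner gives electrons on the way there? Partner A has given up 0.24 e of charge at the transition state, and partner B has taken up 0.24 e of charge at the transition state. And which motion carries the imaginary mode? Of the stretching of the several forming and breaking bonds in the imaginary mode, H7-C4 makes up 49%. On the other side of the hydrogen, of the stretching of the several forming and breaking bonds in the imaginary mode, C7-H7 makes up 41%.

How high is the climb, and where does the step end? What follows is electronic energy at ωB97M-V/def2-TZVP on geometries from B3LYP-D3(BJ)/def2-SVP in the gas phase wherever nothing else is named, with each barrier counted from the separated molecules. The calculation gives a barrier of 99.9 kcal/mol in electronic energy above the separated molecules at ωB97M-V/def2-TZVP//B3LYP-D3(BJ)/def2-SVP in the gas phase. The step ends with a reaction energy of 10.5 kcal/mol in electronic energy between the separate, relaxed molecules of the two sides at ωB97M-V/def2-TZVP//B3LYP-D3(BJ)/def2-SVP in the gas phase.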